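`C/[CH:10]=[CH:9]/CO.Fc1cc(F)cc([C:4](=[O:3])[O:8][OH:1])c1>>C[C@@H:10]1[C@@H:9](CO)[O:1]1.Fc1cc(F)cc([C:4]([OH:3])=[O:8])c1`

`C/[CH:10]=[CH:9]/C.Fc1cc(F)cc([C:4](=[O:3])[O:8][OH:1])c1>>C[C@@H:10]1[C@@H:9](C)[O:1]1.Fc1cc(F)cc([C:4]([OH:3])=[O:8])c1`

Read from left to right, both reactions drawn here are of one class: each is an epoxidation of an alkene by a peracid (the Prilezhaev reaction).

The two structures differ at a single place: C9 carries a hydroxymethyl group in the hydroxymethyl member and a methyl group in the methyl member. The alkene of the hydroxymethyl member is thus an allylic alcohol, and that of the methyl member is a butene. In both, C10 and C9 share the carbon-carbon double bond, C10 carries a methyl group, and the two carbon substituents are drawn trans. The oxidant is the same peracid in both members. Its terminal oxygen O1 carries H1 and is bonded to O8; O8 is bonded to C4, the carbon that also holds the carbonyl oxygen O3 and a benzene ring with fluorine at both meta positions. In each reaction, C10-O1 forms and C9-O1 forms, while O1-O8 breaks. O1-H1 breaks and H1-O3 forms. C10-C9 drops to a single bond, C4-O3 drops to a single bond, and O8-C4 rises to a double bond. The changed group therefore stands directly on a reacting atom, C9, which gains a bond to O1; in neither group does a bond of its own form or break. One product of each member is an oxirane, with the methyl group on C10 and the varied group on C9. The other is the difluorobenzoic acid, in which O3 carries the former H1 and O8 is the carbonyl oxygen.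

Either member's barrier starts from the separated molecules; gaps of 1.0 kcal/mol or less are left uncalled; the geometries come from the gas phase for both media; all barriers here are electronic energies from one level, B3LYP-D3(BJ)/def2-SVP.

The hydroxymethyl member comes to a barrier of 5.0 kcal/mol in the gas phase, the methyl member to one of 8.2 kcal/mol; the gap is 3.2 kcal/mol, and the lower barrier is the hydroxymethyl member's.

For the hydroxymethyl member the barrier in a conductor-like polarizable continuum model of acetonitrile is 5.2 kcal/mol, for the methyl member it is 6.1 kcal/mol: the two lie 0.9 kcal/mol apart, too close to call.

With the change of medium the hydroxymethyl member's barrier moves by +0.2 kcal/mol and the methyl member's by -2.1 kcal/mol: the gap (the methyl member's barrier less the hydroxymethyl member's) goes from +3.2 kcal/mol to +0.9 kcal/mol and so moves by 2.3 kcal/mol.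

Among 539 counted pairs that 397 reactions of the class form, a gap moves by 0.5 kcal/mol in the median where a barrier moves by 1.7 kcal/mol (sizes alone), and by 1.3 kcal/mol or less in eight pairs of ten; among the 380 pairs with a called gap in the gas phase the order is the same in the conductor-like model of acetonitrile for 320, the other way round for 3 and too close to call for 57; this pair is one of those counted.

Should a further pair of this class come up, the gap in the conductor-like model of acetonitrile is estimated as the gap in the gas phase, plus or minus 1.3 kcal/mol in eight cases of ten; the barriers themselves move at least twice as far: 1.7 kcal/mol in the median against 0.5 kcal/mol; these numbers leave aside how near the continuum model comes to the truth.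

With 2.3 kcal/mol, the move of this pair's gap lies beyond the allowance of 1.3 kcal/mol; the hydroxymethyl member has the lower barrier in the gas phase; in the conductor-like model of acetonitrile the two are too close to call.

How often such an estimate holds was counted on some computed cases of the class; for further cases it may hold less often.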